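Let us write the step on the board: `O=[N+]([O-])c1cccc(/[CH:3]=[CH:5]\[O:2][CH2:4][CH:7]=[CH2:9])c1>>O=[N+]([O-])c1cccc([C@@H:3]([CH2:9][CH:7]=[CH2:4])[CH:5]=[O:2])c1`. C3 bears a phenyl ring with a nitro group in the meta position, and C3 is double-bonded to C5. C5 bears O2, and O2 carries the allyl unit, which runs from C4 to C7 and then to C9.

As drawn, from left to right, this step is a Claisen-type [3,3]-sigmatropic rearrangement of an allyl vinyl or allyl aryl ether, sulfide or amine.

Reading across the arrow, C3-C9 forms and O2-C4 breaks. C5-O2 rises to a double bond and C4-C7 rises to a double bond, while C3-C5 drops to a single bond and C7-C9 drops to a single bond. At the transition state the reacting atoms form a ring of six atoms, in a chair.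

What would the structures lead us to expect? The forecaster reasoned that the aryl group on C3 should stabilise the delocalised transition state a little. It reasoned that the meta nitro group should drain the ring and weaken that benefit. The forecaster concluded that the two effects should roughly cancel. It expected a barrier near that of the unsubstituted parent and somewhat lowered by the aryl group. It judged the trade of a carbon-carbon pi bond and a carbon-oxygen single bond for a carbon-oxygen pi bond and a carbon-carbon single bond to be strongly favourable. It expected the lost conjugation of the enol ether with the ring to reduce that gain.

How high is the climb? The level is ωB97M-V/def2-TZVP//B3LYP-D3(BJ)/def2-SVP in the gas phase, the energies are given in electronic energy and a barrier is counted from the reactant at its lowest located minimum, unless something else is named. The calculation gives a 32.0 kcal/mol barrier at ωB97M-V/def2-TZVP//B3LYP-D3(BJ)/def2-SVP in the gas phase, in electronic energy, above the reactant at its lowest located minimum. Concerning the height, the blind forecast of 26.0 kcal/mol for the barrier in electronic energy above the reactant at its lowest located minimum at ωB97M-V/def2-TZVP//B3LYP-D3(BJ)/def2-SVP in the gas phase proved 6.0 kcal/mol too low.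

We stay with this one saddle point and change what we count. With zero-point energy we have a 30.6 kcal/mol barrier at ωB97M-V/def2-TZVP//B3LYP-D3(BJ)/def2-SVP in the gas phase, in electronic energy with zero-point energy, above the reactant at its lowest located minimum. In enthalpy the climb is a 30.2 kcal/mol barrier at ωB97M-V/def2-TZVP//B3LYP-D3(BJ)/def2-SVP in the gas phase, in enthalpy, above the reactant at its lowest located minimum. Free energy brings us to a 32.4 kcal/mol barrier at ωB97M-V/def2-TZVP//B3LYP-D3(BJ)/def2-SVP in the gas phase, in free energy (harmonic, 1 atm), above the reactant at its lowest located minimum.

The treatment of low modes after Grimme places each vibration's entropy between that of a harmonic oscillator and that of a free rotor, closer to the rotor the softer the vibration, and it leaves zero-point energy and enthalpy harmonic. That treatment gives a 31.6 kcal/mol barrier at ωB97M-V/def2-TZVP//B3LYP-D3(BJ)/def2-SVP in the gas phase, in free energy (low modes after Grimme, 1 atm), above the reactant at its lowest located minimum. Changing the standard state, we write a 31.6 kcal/mol barrier at ωB97M-V/def2-TZVP//B3LYP-D3(BJ)/def2-SVP in the gas phase, in free energy (low modes after Grimme, 1 M), above the reactant at its lowest located minimum.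

Now we keep the geometries and change the method. On the geometries optimised at B3LYP-D3(BJ)/def2-SVP, the saddle point's and those of the minima on both sides, the barrier in electronic energy above the reactant at its lowest located minimum in the gas phase comes to 26.2 kcal/mol at B3LYP-D3(BJ)/def2-SVP, 24.9 kcal/mol at B3LYP-D3(BJ)/def2-TZVP, 29.7 kcal/mol at PBE0-D3(BJ)/def2-SVP, 30.9 kcal/mol at ωB97X-D/6-311+G(d,p) and 32.0 kcal/mol at ωB97M-V/def2-TZVP.

We turn at the end of this list to continuum media. For acetonitrile, the barrier, counted from the reactant at its lowest located minimum, moves by 0.5 kcal/mol on the way from the gas phase into a conductor-like polarizable continuum model of acetonitrile, at B3LYP-D3(BJ)/def2-SVP, in electronic energy: the two values count as about the same. For toluene, the barrier, counted from the reactant at its lowest located minimum, moves by 0.3 kcal/mol on the way from the gas phase into a conductor-like polarizable continuum model of toluene, at B3LYP-D3(BJ)/def2-SVP, in electronic energy: the two values count as about the same.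

Where does the step lead? The path ends with a -13.5 kcal/mol reaction energy at ωB97M-V/def2-TZVP//B3LYP-D3(BJ)/def2-SVP in the gas phase, in electronic energy, between the minima at the two ends of the path. We also have a -14.6 kcal/mol reaction energy at ωB97M-V/def2-TZVP//B3LYP-D3(BJ)/def2-SVP in the gas phase, in electronic energy, between the reactant and the product, each at its lowest located minimum. The blind forecast of -15.0 kcal/mol for the reaction energy in electronic energy between the reactant and the product, each at its lowest located minimum at ωB97M-V/def2-TZVP//B3LYP-D3(BJ)/def2-SVP in the gas phase proved 0.4 kcal/mol too low, which counts as a hit.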